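I start with what is drawn. The vinyl member reacts as `C=C/[CH:7]=[N+:5](/C)[CH2-:1].CS[C:4]#[CH:3]>>C=C[C@@H:7]1[N:5](C)[CH2:1][CH:3]=[C:4]1SC`. The acetyl member has `[CH2-:1]/[N+:5](C)=[CH:7]\[C:6](C)=O` as its first partner, with the same alkyne. I read the groups off. N5 carries a methyl group, C1 is a methylene end, and C4 carries a methylthio group. C7 carries the one group that varies: vinyl in one member, acetyl in the other. C7-C4 forms and C1-C3 forms, and a ring of five atoms closes. The varied group sits directly on an atom that gains a bond.

The forecaster reasoned that the sulfur lone pair would push density into the triple bond. It reasoned that the occupied orbital of the alkyne should then control the reaction by meeting the empty orbital of its partner. The forecaster expected the acetyl group to pull that empty orbital down and, probably mistakenly, to make C7 the electrophilic terminus, a role that more likely falls to the methylene end, C1. The forecaster judged the vinyl group a weak perturbation with little acceptor help. The forecaster concluded that the acetyl member would have the lower barrier, and that the gap would be moderate.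

Energies come in here: unless something else is named, barriers are counted from the separated molecules and given in electronic energy, in the gas phase, at ωB97M-V/def2-TZVP//B3LYP-D3(BJ)/def2-SVP. The blind forecast that the acetyl member would have the lower barrier does not hold: the barrier in electronic energy above the separated molecules at ωB97M-V/def2-TZVP//B3LYP-D3(BJ)/def2-SVP in the gas phase for the vinyl member, -1.9 kcal/mol, is lower than that for the acetyl member, 3.1 kcal/mol. Now the size of the gap. The blind forecast of 3.0 kcal/mol for the gap by which the acetyl member would lie below the other, both barriers taken in electronic energy above the separated molecules at ωB97M-V/def2-TZVP//B3LYP-D3(BJ)/def2-SVP in the gas phase, came out 8.0 kcal/mol too large. Side by side, the barrier in electronic energy above the separated molecules at ωB97M-V/def2-TZVP//B3LYP-D3(BJ)/def2-SVP in the gas phase of the vinyl member lies 5.0 kcal/mol below that of the acetyl member.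

I commit to the transition states now. Charges are IAO charges and bond orders are Wiberg bond orders in the IAO basis, at B3LYP-D3(BJ)/def2-SVP. How far have the forming bonds come? The mean share of their change in bond order that the two forming bonds have made at the transition state of the vinyl member, 16%, is smaller than that at the transition state of the acetyl member, 22%. The transition state is early in both members.

I begin at C7, where the group sits. The charge on C7 at the transition state of the vinyl member, -0.13 e, is more positive than that at the transition state of the acetyl member, -0.20 e. I go across the new bond to C4, which shows C4 with a charge of -0.25 e at the transition state of the vinyl member, and C4 with a charge of -0.23 e at the transition state of the acetyl member. I also check C3 and how evenly the bonds change. The two members are about the same in the charge on C3 and the synchronicity, all at the transition state.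

A second set of barriers stands beside these. The barrier in electronic energy above the separated molecules at B3LYP-D3(BJ)/def2-SVP in the gas phase for the acetyl member, -1.2 kcal/mol, is higher than that for the vinyl member, -4.5 kcal/mol. Where does the step end? The reaction energy in electronic energy between the separate, relaxed molecules of the two sides at ωB97M-V/def2-TZVP//B3LYP-D3(BJ)/def2-SVP in the gas phase for the vinyl member, -84.7 kcal/mol, is lower than that for the acetyl member, -73.0 kcal/mol.

Now C1, the methylene end. The charge on C1 at the transition state of the vinyl member, -0.28 e, is more negative than that at the transition state of the acetyl member, -0.20 e. Does the barrier go along with the charge on C1 at the transition state?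

In this pair the lower barrier in electronic energy above the separated molecules at ωB97M-V/def2-TZVP//B3LYP-D3(BJ)/def2-SVP in the gas phase goes with the more negative charge on C1 at the transition state.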